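`O=[N+]([O-])c1ccc([N:7]=[N+:2]=[N-:9])cc1.CO[CH:4]=[CH2:8]`

Start with the ring of five atoms, N7, N2, N9, C4 and C8, and with the drawing that holds them: `O=[N+]([O-])c1ccc([N:7]=[N+:2]=[N-:9])cc1.CO[CH:4]=[CH2:8]>>CO[C@H:4]1[N:9]=[N:2][N:7](c2ccc([N+](=O)[O-])cc2)[CH2:8]1`. The step drawn here, read from left to right, is a 1,3-dipolar cycloaddition of an azide to an alkene. Partner A is `[N-:9]=[N+:2]=[N:7]c1ccc([N+](=O)[O-])cc1`, which bears N2, N7 and N9, and partner B is `[CH2:8]=[CH:4]OC`, which bears C4 and C8.

What has to change? Read the drawing and you see two new bonds, N7-C8 and N9-C4, closing the ring. N7-N2 drops to a single bond, and so does C8-C4. Now look at what sits on the reacting atoms. The methoxy group stands on C4, C8 is a methylene end, and N7 carries the benzene ring with its nitro group. So you have two different ends on each partner, and you can put the open questions. How long are the new bonds at the saddle point? How far has each come? How high is the climb, and where does the step end?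

Go to the saddle point. The optimised structure has N7-C8 at 2.13 Å and N9-C4 at 2.16 Å at the transition state. Compare the finished ring, with N7-C8 measuring 1.46 Å at the product end of the path and N9-C4 measuring 1.49 Å. How far have the bonds come in electronic terms? The bond orders are of Wiberg's kind, in the IAO basis, at B3LYP-D3(BJ)/def2-SVP. The bond order of N7-C8 at the transition state, 0.34, and that of N9-C4, 0.34, are about the same. Put as progress, the two forming bonds have made 35% of their change in bond order on average at the transition state. And the bonds that the partners brought along? Here you find an N7-N2 bond order of 1.37, a C8-C4 bond order of 1.48 and an N9-N2 bond order of 2.07.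

Where does that place the transition state between reactant and product? The saddle point is early. Is there an intermediate on the way? The path has a single stage.

Now you can ask how high it is. The setting, unless another is named: free energy (harmonic, 1 atm), ωB97M-V/def2-TZVP//B3LYP-D3(BJ)/def2-SVP, the gas phase, with a barrier measured from the complex of the two partners. The calculation gives a 29.7 kcal/mol barrier at ωB97M-V/def2-TZVP//B3LYP-D3(BJ)/def2-SVP in the gas phase, in free energy (harmonic, 1 atm), above the complex of the two partners. What does it cost to bend each partner into shape, and what comes back once they interact? The 23.9 kcal/mol of electronic energy to distort partner A, the 9.4 kcal/mol of electronic energy to distort partner B and the electronic interaction energy of -17.0 kcal/mol between them add up to the barrier of 16.3 kcal/mol in electronic energy above the separated molecules at B3LYP-D3(BJ)/def2-SVP in the gas phase. Which way round do the frontier orbitals of the two partners lie closer? The gap from the HOMO of partner B to the LUMO of partner A at B3LYP-D3(BJ)/def2-SVP, 3.4 eV, is smaller than the gap from the HOMO of partner A to the LUMO of partner B at B3LYP-D3(BJ)/def2-SVP, 7.8 eV.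

Where does the step end, then? The ring closes with a -19.5 kcal/mol reaction energy at ωB97M-V/def2-TZVP//B3LYP-D3(BJ)/def2-SVP in the gas phase, in free energy (harmonic, 1 atm), between the minima at the two ends of the path.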